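Faced with `[CH:4]#[C:8]c1cccc(Oc2c(C#N)ccc(c2)Cn2ccnc2)c1.c1cc(ccc1F)C[N:9]=[N+:6]=[N-:5]>>c1cc(ccc1F)C[n:9]1[n:6][n:5][cH:4][c:8]1-c1cccc(Oc2c(ccc(Cn3ccnc3)c2)C#N)c1`, the forecaster thought that neither partner was strongly activated. This is a cycloaddition of an azide to a terminal alkyne that gives the 1,5-triazole. The forecaster had the drawings, the changing bonds, the method and the questions, but no number. In the reactants C8 bears the aryl ring and C4 bears the terminal hydrogen of the alkyne. N9 is the azide nitrogen bonded to the benzyl group, and N5 is the terminal azide nitrogen. C4-N5 and C8-N9 form in the product.

The forecaster judged that the aryl ring on the alkyne would offer only modest conjugation. It assumed that the plain benzyl group of the azide would give no strong activation either. The forecaster reasoned that the main cost would be bending both the azide and the alkyne out of linearity. It also argued that the barrier would include the loss of contacts between the large aromatic partners in the reactant. It thought that the method would give a barrier of this kind fairly honestly or slightly high. The forecaster concluded with a single figure for the barrier.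

The forecaster then turned to the two forming bonds at the saddle point. It reasoned that the unhindered C4 could approach the exposed terminal N5 closely. It thought that the aryl group could stabilise developing charge and radical character at C8, so that this carbon could bond less closely. It also expected the aryl group on C8 and the benzyl group on N9 to get in each other's way in this regioisomer, which should keep C8-N9 longer. The forecaster concluded that C4-N5 would be clearly the shorter of the two.

OrbMol v2 (a neural network potential) produced energies and geometries. The potential approximates ωB97M-V with def2-TZVPD. Energies and geometries both include a correction from a small network trained on related steps at the potential's target DFT level. Gas-phase electronic energy is meant, counted from the complex of both partners. The climb comes out as a 25.2 kcal/mol barrier. The blind forecast of 23.0 kcal/mol for the barrier ended up 2.2 kcal/mol too low. For the step as a whole the calculation gives a -69.7 kcal/mol reaction energy between the two end minima. The barrier starts from a single arrangement and conformer of the partners, and a lower one is not ruled out.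

The geometry comes next. The product holds a triazole ring of five atoms: C4, N5, N6, N9 and C8. Its new ring bonds appear as C4-N5 at 1.35 Å at the end of the path and C8-N9 at 1.36 Å in the path's last minimum.

Bond orders (Wiberg) and charges come from GFN2-xTB. The computed transition state carries a bond order of 2.52 for C4-C8 at the transition state, a bond order of 1.48 for N9-N6 and a bond order of 2.06 for N6-N5. For the forming bonds the same structure has a bond order of 0.30 for C4-N5 and a bond order of 0.23 for C8-N9.

The optimised transition state has C4-N5 of length 2.11 Å at the transition state. The forecast of 2.07 Å for C4-N5 came out 0.04 Å too short. At the aryl-bearing carbon the same structure shows a C8-N9 separation of 2.16 Å at the saddle. The forecast of 2.28 Å for C8-N9 was 0.12 Å too long.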